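I start with the drawing: `FC(F)(F)[C:7]#[N+:5][O-:6].C1CC1[C:2]#[CH:3]>>FC(F)(F)[c:7]1[n:5][o:6][cH:3][c:2]1C1CC1`. C7 carries the trifluoromethyl group and is bonded to N5. N5 is bonded to O6, and O6 bears the formal negative charge. C2 carries the cyclopropyl group. C3 is the alkyne terminus and keeps its hydrogen. As drawn, from left to right, this step is a 1,3-dipolar cycloaddition of a nitrile oxide to an alkyne. Two bonds form: C7-C2 and O6-C3. The atoms C7, N5, O6, C3 and C2 then make a ring of five, so the two substituents end up on neighbouring ring carbons.

What should the structures do to the climb? The forecaster reasoned that the trifluoromethyl group would pull electron density from the dipole and make it more reactive. The forecaster expected the cyclopropyl group on C2 to raise the occupied orbital of the alkyne. Distortion of the linear triple bond should cost energy. The forecaster judged that the barrier would come from the balance of these effects. The forecaster expected the change of two pi bonds into two sigma bonds in the new ring to release a great deal of energy.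

Now I need a convention. The level is ωB97M-V/def2-TZVP//B3LYP-D3(BJ)/def2-SVP in the gas phase, the energies are given in electronic energy and a barrier is counted from the separated molecules, unless something else is named. Bare electronic energy is my anchor, and the calculation gives a 13.7 kcal/mol barrier at ωB97M-V/def2-TZVP//B3LYP-D3(BJ)/def2-SVP in the gas phase, in electronic energy, above the separated molecules. The blind forecast of 12.0 kcal/mol for the barrier in electronic energy above the separated molecules at ωB97M-V/def2-TZVP//B3LYP-D3(BJ)/def2-SVP in the gas phase came out 1.7 kcal/mol too low, which counts as a hit.

I go on through the kinds of energy, one at a time. Adding vibrations at their zero point, I get a 14.3 kcal/mol barrier at ωB97M-V/def2-TZVP//B3LYP-D3(BJ)/def2-SVP in the gas phase, in electronic energy with zero-point energy, above the separated molecules. Next comes a 13.9 kcal/mol barrier at ωB97M-V/def2-TZVP//B3LYP-D3(BJ)/def2-SVP in the gas phase, in enthalpy, above the separated molecules. Then I take the free energy, and there I find a 27.5 kcal/mol barrier at ωB97M-V/def2-TZVP//B3LYP-D3(BJ)/def2-SVP in the gas phase, in free energy (harmonic, 1 atm), above the separated molecules. I swap the harmonic low modes for Grimme's treatment and reach a 27.7 kcal/mol barrier at ωB97M-V/def2-TZVP//B3LYP-D3(BJ)/def2-SVP in the gas phase, in free energy (low modes after Grimme, 1 atm), above the separated molecules.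

One choice remains. A standard state names the reference at which a free energy is counted: a pressure for a gas, a molar concentration for dissolved molecules. On the molar reference, the harmonic treatment gives a 25.6 kcal/mol barrier at ωB97M-V/def2-TZVP//B3LYP-D3(BJ)/def2-SVP in the gas phase, in free energy (harmonic, 1 M), above the separated molecules. On that same reference, Grimme's treatment stands at a 25.8 kcal/mol barrier at ωB97M-V/def2-TZVP//B3LYP-D3(BJ)/def2-SVP in the gas phase, in free energy (low modes after Grimme, 1 M), above the separated molecules.

All of this counts from the separated molecules. I now put the zero on the complex of the two partners, the minimum at the reactant end of the path. From there the climb is a 17.7 kcal/mol barrier at ωB97M-V/def2-TZVP//B3LYP-D3(BJ)/def2-SVP in the gas phase, in electronic energy, above the complex of the two partners. For the free energy I get a 21.0 kcal/mol barrier at ωB97M-V/def2-TZVP//B3LYP-D3(BJ)/def2-SVP in the gas phase, in free energy (harmonic, 1 atm), above the complex of the two partners.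

That leaves the destination. The path ends with a -85.8 kcal/mol reaction energy at ωB97M-V/def2-TZVP//B3LYP-D3(BJ)/def2-SVP in the gas phase, in electronic energy, between the minima at the two ends of the path. The geometry method gives a -79.9 kcal/mol reaction energy at B3LYP-D3(BJ)/def2-SVP in the gas phase, in electronic energy, between the minima at the two ends of the path. The separate molecules show a -89.7 kcal/mol reaction energy at ωB97M-V/def2-TZVP//B3LYP-D3(BJ)/def2-SVP in the gas phase, in electronic energy, between the separate, relaxed molecules of the two sides. The blind forecast of -72.0 kcal/mol for the reaction energy in electronic energy between the separate, relaxed molecules of the two sides at ωB97M-V/def2-TZVP//B3LYP-D3(BJ)/def2-SVP in the gas phase came out 17.7 kcal/mol too high.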